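`c1coc(/[CH:5]=[CH:9]/CCC/[CH:8]=[CH:3]/[CH:7]=[CH2:4])n1`

An oxazole ring sits on C5, and C5 is double-bonded to C9. A chain of three methylene groups runs from C9 to C8. C8 is double-bonded to C3, C3 is joined to C7, and C7 is double-bonded to C4, a methylene end. The step as drawn is `c1coc(/[CH:5]=[CH:9]/CCC/[CH:8]=[CH:3]/[CH:7]=[CH2:4])n1>>c1coc([C@H:5]2[CH2:4][CH:7]=[CH:3][C@H:8]3CCC[C@@H:9]32)n1`. The step drawn here, read from left to right, is an intramolecular Diels-Alder reaction.

Two bonds form, C4-C5 and C8-C9. C5-C9 drops to a single bond, and so do C4-C7 and C3-C8, while C7-C3 rises to a double bond. The drawn product holds a five-membered ring fused to a six-membered ring, with the oxazole ring still in place. The ring fusion at this transition state is trans.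

The forecaster reasoned that the oxazole ring would polarise the C5-C9 double bond, and that the short chain would hold C8 and C9 close. The forecaster expected C8-C9 to change before C4-C5. The forecaster expected a single stage with no intermediate. The forecaster reasoned that closing the five-membered ring with a trans fusion would add some twist, and it thought that this would show in the barrier. The forecaster concluded that the transition state would be central.

Now to the calculation. The setting, unless another is named: electronic energy, B3LYP-D3(BJ)/def2-SVP, the gas phase, with a barrier measured from the minimum at the reactant end of the path. By bond order is meant the Wiberg bond order in the IAO basis, by charge the IAO charge.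

The atoms to watch are C4 with C5, and C8 with C9. 1% into the stretch of the path in which the bonds change, the electronic energy at B3LYP-D3(BJ)/def2-SVP in the gas phase stands at 10.2 kcal/mol above the minimum at the reactant end of the path; C4-C5 is 2.81 Å long (bond order 0.04), C8-C9 is 2.57 Å long (0.07).

Where does the transition state lie? The transition state comes at 45% of the stretch of the path in which the bonds change.

How high does it stand? The climb comes out as a barrier of 23.8 kcal/mol in electronic energy above the minimum at the reactant end of the path at ωB97M-V/def2-TZVP//B3LYP-D3(BJ)/def2-SVP in the gas phase. The path's own figure is a barrier of 20.7 kcal/mol in electronic energy above the minimum at the reactant end of the path at B3LYP-D3(BJ)/def2-SVP in the gas phase. The blind forecast of 26.0 kcal/mol for the barrier in electronic energy above the minimum at the reactant end of the path at B3LYP-D3(BJ)/def2-SVP in the gas phase turned out 5.3 kcal/mol too high.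

On the character of the saddle point, the blind forecast that the transition state would be central does not hold: the two forming bonds have made 38% of their change in bond order at the transition state, on average: by that measure (under 40% early, over 60% late) it is early; where it lies on the way, in per cent of the stretch, is another measure.

Do the two forming bonds change together or one after the other? The blind forecast that C8-C9 would change before C4-C5 along the path has the numbers leaning in its favour: they put C8-C9 ahead, though not by enough on every measure for a firm call. In the calculation, C4-C5 has made half of its change by 57% of the stretch of the path in which the bonds change, and C8-C9 has made half of its change by 49% of that stretch.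

Seen along its whole length, the blind forecast that the path would run in one stage holds: the path has a single stage.

Back to C4-C5 and C8-C9 once more. 96% into the stretch of the path in which the bonds change, the electronic energy at B3LYP-D3(BJ)/def2-SVP in the gas phase stands at 14.2 kcal/mol below the minimum at the reactant end of the path; C4-C5 is 1.74 Å long (bond order 0.89), C8-C9 is 1.59 Å long (0.94). The path goes on beyond the point at 96% of that stretch: the energy there is still 15.7 kcal/mol above the minimum at the product end of the path. The step comes with a -29.9 kcal/mol reaction energy in electronic energy between the minima at the two ends of the path at B3LYP-D3(BJ)/def2-SVP in the gas phase.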